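`C1CC1[NH2+:8][BH3-:4].CC/[CH:5]=[N:6]/C`

Let us begin with the four bonds at stake, H8-N6, H4-C5, H8-N8 and B4-H4, and you can find each of them in the drawing: `C1CC1[NH2+:8][BH3-:4].CC/[CH:5]=[N:6]/C>>C1CC1[NH:8][BH2:4].CC[CH2:5][NH:6]C`. As drawn, from left to right, this step is a transfer of two hydrogens from an amine borane to an imine. What stands on the left? The amine borane has N8 bonded to B4, to a cyclopropyl group and to two hydrogens, H8 among them, and B4 carries three hydrogens, H4 among them. As drawn, N8 bears a formal plus charge and B4 a formal minus charge. In the imine, C5 carries an ethyl group and one hydrogen, and N6 carries a methyl group. And on the right? You have two neutral molecules. In one, N8 is bonded to B4, to the cyclopropyl group and to one hydrogen, and B4 carries two hydrogens. The other is an amine: C5 carries the former H4 beside its own hydrogen and the ethyl group, and N6 carries the former H8 beside the methyl group. Which bonds are new? H8-N6 and H4-C5 form. Which are gone? H8-N8 and B4-H4 break: H8 passes from N8 to N6, and H4 passes from B4 to C5. And C5-N6? It drops to a single bond. The energies are electronic, in the gas phase; the two levels differ in how the energy is computed, not in the structures: the geometries are those of B3LYP-D3(BJ)/def2-SVP; by reaction energy is meant the difference between the separate, relaxed molecules of the two sides. This step's reaction energy reads -25.7 kcal/mol at B3LYP-D3(BJ)/def2-SVP and -24.6 kcal/mol at B3LYP-D3(BJ)/def2-TZVP, a shift of +1.1 kcal/mol. Within the class, over 127 counted steps, the median shift is +1.1 kcal/mol, with eight of ten between +0.5 kcal/mol and +1.8 kcal/mol; this step, one of those counted, lies inside that span. For a further step in this class, its reaction energy at B3LYP-D3(BJ)/def2-SVP plus 1.1 kcal/mol stands for the one at B3LYP-D3(BJ)/def2-TZVP, usually to within 0.7 kcal/mol (how far that span reaches from its median); what the margin covers is the shift's spread among the counted steps, not the error of either level. Worked on this step, -25.7 kcal/mol plus 1.1 kcal/mol makes -24.6 kcal/mol: the value at B3LYP-D3(BJ)/def2-TZVP, to the tenth.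

How often such an estimate holds was counted on some computed cases of the class; for further cases it may hold less often.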